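`O=[C:8]1[CH2:5][CH2:6][C@@H:4]1c1ncco1`

An oxazole ring stands on C4 and a carbonyl oxygen on C8, two neighbouring atoms of the four-membered ring in `O=[C:8]1[CH2:5][CH2:6][C@@H:4]1c1ncco1>>O=[C:8]=[CH:4]c1ncco1.[CH2:5]=[CH2:6]`. As drawn, from left to right, this step is a [2+2] cycloreversion of a cyclobutanone to a ketene and an alkene.

What completes the ring? C5 and C6 are methylene groups, each with two hydrogens; C5 is bonded to C8 and C6 to C4. C4 carries one hydrogen beside the oxazole ring and is drawn as a stereocentre. The oxazole ring is bonded to C4 through its carbon between the ring nitrogen and the ring oxygen.

Which bonds of the ring are lost? C4-C6 breaks, and C5-C8 breaks.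

What happens to the two ring bonds that remain? C4-C8 rises to a double bond, and C5-C6 rises to a double bond.

Which molecules result? C8 and C4 end up in the ketene `O=[C:8]=[CH:4]c1ncco1`, where C4 has three neighbours: C8, one hydrogen and the oxazole ring. C5 and C6 make up ethene, `C=C`, with two hydrogens on each carbon.

Each barrier stands above the reactant at its lowest located minimum; a solvent model enters by single points alone, on the geometries optimised in the gas phase; one level serves throughout, B3LYP-D3(BJ)/def2-SVP, and the energies are electronic. From a conductor-like polarizable continuum model of acetonitrile to the SMD (solvation model based on density) continuum model of acetonitrile this step's barrier goes from 44.3 kcal/mol to 45.3 kcal/mol; that makes a shift of +1.0 kcal/mol. Looking at all 53 counted steps of this class, the shift of the barrier has +1.1 kcal/mol as its median and +0.8 kcal/mol to +1.4 kcal/mol as the span of eight in ten; this step is one of the counted; it lies within that span. With a further step of the class in view, the class's rule gives that step's barrier in the SMD model of acetonitrile as the one in the conductor-like model of acetonitrile plus 1.1 kcal/mol, in most cases within 0.3 kcal/mol, the span's greatest distance from the median; such a margin leaves each model's own error aside. On the present step 44.3 kcal/mol plus 1.1 kcal/mol comes out at 45.4 kcal/mol, while the SMD model of acetonitrile gives 45.3 kcal/mol, a distance of 0.1 kcal/mol, inside the margin; the barrier in the conductor-like model of acetonitrile, left as it is, lies 1.0 kcal/mol from the value computed in the SMD model of acetonitrile.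

How often such an estimate holds was counted on some computed cases of the class; for further cases it may hold less often.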